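In `ClC(Cl)(Cl)[C:9]([O:3][C@@H:4](Cc1ccccc1)[CH:1]=[CH2:7])=[NH:5]>>ClC(Cl)(Cl)[C:9](=[O:3])[NH:5][CH2:7]/[CH:1]=[CH:4]/Cc1ccccc1`, carbon C9 of the reactant bears a trichloromethyl group, a doubly bonded nitrogen N5 that carries one hydrogen, and the oxygen O3, which links it to C4. C4 carries one hydrogen and a benzyl group and is the one stereocentre of the molecule; its fourth neighbour is C1, the inner carbon of a vinyl group whose terminal methylene carbon is C7. As drawn, from left to right, this step is a [3,3]-sigmatropic rearrangement of an allylic imidate to an amide (the Overman type). Between N5 and C7 the reactant holds a chain of six atoms: N5, C9, O3, C4, C1, C7. Its two ends are the atoms that join: N5-C7 forms, and in the same step O3-C4 breaks, which cuts the chain at its middle bond. At the saddle point the reacting atoms form a ring of six atoms, in a chair shape. On one side of the broken bond, C9-O3 rises to a double bond and N5-C9 drops to a single bond. On the other side, C4-C1 rises to a double bond and C1-C7 drops to a single bond. New in the product are the carbonyl group at C9, which keeps the trichloromethyl group, the N5-C7 link, which leaves N5 with one hydrogen and C7 as a methylene carbon, and a double bond between C4 and C1, drawn trans, with the benzyl group on C4. The product has no stereocentre. The phenyl ring and the trichloromethyl group take no part in the bond changes. Both barriers are electronic energies in the gas phase, counted from the reactant at its lowest located minimum, on geometries from B3LYP-D3(BJ)/def2-SVP. This step's barrier is 35.9 kcal/mol at M06-2X/def2-TZVP and 34.3 kcal/mol at ωB97M-V/def2-TZVP: it moves by -1.6 kcal/mol. Over 122 steps of the class, computed alike, that change has a median of -2.0 kcal/mol; its middle eight tenths run from -3.0 kcal/mol to -1.3 kcal/mol: this step lies inside that span. The barrier at M06-2X/def2-TZVP with the class's median added came within 1.0 kcal/mol of the barrier at ωB97M-V/def2-TZVP in eight of ten or more of these steps: allow for as much on a next step of the class. For this step too the sum came within the allowance: 33.9 kcal/mol, 0.4 kcal/mol from its barrier at ωB97M-V/def2-TZVP; without the median added the miss is 1.6 kcal/mol; this step is itself among the 122 steps counted.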